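`CS[C:7]([O:5][CH2:4][C:2](C(C)=O)=[CH2:8])=[S:6]`

Notes to self, starting from the drawing. C7 carries a methylthio group, a double bond to S6 and a single bond to O5. O5 is tied to the methylene carbon C4, and C4 sits on C2. C2 also bears an acetyl group and a double bond to the terminal methylene C8.

The step as drawn: `CS[C:7]([O:5][CH2:4][C:2](C(C)=O)=[CH2:8])=[S:6]>>CS[C:7](=[O:5])[S:6][CH2:8][C:2](C(C)=O)=[CH2:4]`.

The step drawn here, read from left to right, is a concerted [3,3] rearrangement of an O-allylic thiono compound to the S-allylic thiolo compound.

S6-C8 forms and O5-C4 breaks. C7-O5 rises to a double bond and C4-C2 rises to a double bond. S6-C7 drops to a single bond and C2-C8 drops to a single bond. At the saddle point the reacting atoms form a ring of six atoms, in a chair.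

The forecaster reasoned that swapping a weak carbon-sulfur double bond for a strong carbon-oxygen double bond would be a large gain. It expected a downhill reaction. The forecaster judged that the acetyl group would add little net change because it would stay conjugated with the alkene on both sides. For the barrier, the forecaster pictured a long, soft forming bond to sulfur. It reasoned that the breaking bond would be polarized toward a partial allyl cation and an anion on the dithio unit. The acetyl group was thought to disfavor that cation only modestly.

Now the height of the barrier, and first the convention. Energies are given in electronic energy at ωB97M-V/def2-TZVP//B3LYP-D3(BJ)/def2-SVP in the gas phase, unless something else is named, and a barrier is counted from the reactant at its lowest located minimum. The saddle point comes with a 28.8 kcal/mol barrier in electronic energy above the reactant at its lowest located minimum at ωB97M-V/def2-TZVP//B3LYP-D3(BJ)/def2-SVP in the gas phase. The blind forecast of 27.0 kcal/mol for the barrier in electronic energy above the reactant at its lowest located minimum at ωB97M-V/def2-TZVP//B3LYP-D3(BJ)/def2-SVP in the gas phase came out 1.8 kcal/mol too low, which counts as a hit.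

That is the bare electronic energy, and other kinds of energy come next. The first of them is a 27.1 kcal/mol barrier in electronic energy with zero-point energy above the reactant at its lowest located minimum at ωB97M-V/def2-TZVP//B3LYP-D3(BJ)/def2-SVP in the gas phase. The enthalpy of activation is the heat content of the saddle point minus that of the reactant, with vibrational, rotational and translational energy included. For this saddle point the calculation has a 26.9 kcal/mol barrier in enthalpy above the reactant at its lowest located minimum at ωB97M-V/def2-TZVP//B3LYP-D3(BJ)/def2-SVP in the gas phase. Free energy brings a 27.8 kcal/mol barrier in free energy (harmonic, 1 atm) above the reactant at its lowest located minimum at ωB97M-V/def2-TZVP//B3LYP-D3(BJ)/def2-SVP in the gas phase. At the molar standard state the figure is a 27.8 kcal/mol barrier in free energy (harmonic, 1 M) above the reactant at its lowest located minimum at ωB97M-V/def2-TZVP//B3LYP-D3(BJ)/def2-SVP in the gas phase. The low-mode treatment yields a 27.5 kcal/mol barrier in free energy (low modes after Grimme, 1 atm) above the reactant at its lowest located minimum at ωB97M-V/def2-TZVP//B3LYP-D3(BJ)/def2-SVP in the gas phase. Its molar counterpart is a 27.5 kcal/mol barrier in free energy (low modes after Grimme, 1 M) above the reactant at its lowest located minimum at ωB97M-V/def2-TZVP//B3LYP-D3(BJ)/def2-SVP in the gas phase.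

Where does the count start? So far the zero has been the reactant at its lowest located minimum. The path has a start of its own, and from there the calculation has a 28.8 kcal/mol barrier in electronic energy above the minimum at the reactant end of the path at ωB97M-V/def2-TZVP//B3LYP-D3(BJ)/def2-SVP in the gas phase.

Now where the step leads. The path shows a reaction energy of -10.1 kcal/mol in electronic energy between the minima at the two ends of the path at B3LYP-D3(BJ)/def2-SVP in the gas phase. It also shows a reaction energy of -11.1 kcal/mol in electronic energy between the minima at the two ends of the path at ωB97M-V/def2-TZVP//B3LYP-D3(BJ)/def2-SVP in the gas phase. The two sides show a reaction energy of -15.9 kcal/mol in electronic energy between the separate, relaxed molecules of the two sides at ωB97M-V/def2-TZVP//B3LYP-D3(BJ)/def2-SVP in the gas phase. The blind forecast of -17.0 kcal/mol for the reaction energy in electronic energy between the separate, relaxed molecules of the two sides at ωB97M-V/def2-TZVP//B3LYP-D3(BJ)/def2-SVP in the gas phase came out 1.1 kcal/mol too low, which counts as a hit.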